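In `[CH:3]#[N+:1][NH-:8].COC[C:4]#[CH:5]>>COC[c:4]1[nH:8][n:1][cH:3][cH:5]1` the bonds that have to be made are C3-C5 and N8-C4, and no bond has to be broken outright. As drawn, from left to right, this step is a 1,3-dipolar cycloaddition of a nitrile imine to an alkyne. The dipole, `[CH:3]#[N+:1][NH-:8]`, is a chain of three heavy atoms, C3, N1 and N8. C3 carries one hydrogen and is drawn with a triple bond to N1. N1 bears the formal positive charge and is joined by a single bond to N8, which bears the formal negative charge and one hydrogen. Hydrogen is the sole substituent at each end of this chain. The alkyne, `COC[C:4]#[CH:5]`, has C4 and C5 joined by a triple bond. C5 is the terminal carbon and bears a hydrogen. C4 bears the methoxymethyl group: next to C4 stands a methylene carbon, then the ether oxygen, then a methyl group. The two ends of the alkyne thus differ as drawn, one with hydrogen and one with the side chain.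

The product is `COC[c:4]1[nH:8][n:1][cH:3][cH:5]1`, a pyrazole whose five-membered ring runs from C4 to N8, N1, C3 and C5 and back to C4. Read atom by atom, the new bond C3-C5 joins the hydrogen-bearing carbon of the dipole to the terminal carbon of the alkyne. The new bond N8-C4 joins the nitrogen of the dipole that holds a hydrogen to the alkyne carbon that holds the methoxymethyl group. In the product the side chain therefore stands on a ring carbon bonded directly to N8, and N8 still has its hydrogen. C3 and C5 also still have theirs, and they are now neighbours in the ring.

C3-N1 drops from a triple to a double bond as drawn, and C5-C4 drops from a triple to a double bond as drawn. N1-N8 is drawn as a single bond on both sides of the arrow. The formal charges on N1 and N8 are absent from the product, which is drawn neutral. No bond of the side chain changes as drawn. At the saddle point the reacting atoms C3, N1, N8, C4 and C5 form a ring of five atoms.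

A bond's progress is the share made of its change in Wiberg bond order from end to end of the path; the energies, electronic, in the gas phase, at B3LYP-D3(BJ)/def2-SVP, count from the complex of the two partners. 8.3 kcal/mol up to the saddle point, -107.1 kcal/mol from end to end of the path. At the saddle point C3-C5 measures 2.30 Å (bond order 0.24) and N8-C4 measures 2.47 Å (bond order 0.17). At the saddle point the two forming bonds have come 15% of their way on the mean; its class, 149 steps computed alike, has a median of 15%, with eight of ten from 13% to 17%: this step lies inside that span. Halved at the median of their reaction energies, -107.9 kcal/mol, these steps show a median of 14% at the saddle points of the more downhill half and of 16% in the other half: 2 points apart, the more downhill half the less far along, but step by step the tie is weak (a correlation of +0.44 between reaction energy and progress; under +0.50): in this class the two halves do not part clearly; this step is of the less downhill half. Three classes computed alike, in the order of their median reaction energies, each with that median and with the median of how far the bonds have come at its saddle points: this step's own class, 149 steps: -107.9 kcal/mol, 15%; 90 steps of the kind a Wolff rearrangement: -23.2 kcal/mol, 40%; 44 steps of the kind a loss of carbon dioxide from a 1,3,4-oxathiazol-2-one to a nitrile sulfide: +8.6 kcal/mol, 62%. On a next step of this step's class allow for 2 points to either side of the class's median: eight of ten or more of its steps lie within that. At the more reliable ωB97M-V/def2-TZVP the median reaction energy for the Wolff rearrangement would be about -33 kcal/mol in place of -23.2 kcal/mol. At ωB97M-V/def2-TZVP the median reaction energy for the loss of carbon dioxide from a 1,3,4-oxathiazol-2-one to a nitrile sulfide would be about +18 kcal/mol in place of +8.6 kcal/mol.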